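I start with the drawing: `c1ccnc(c1[N+]([O-])=O)Sc1cc(F)c[c:8]c1N(C[CH:5]=[CH2:7])C(C)=O>>[c:8]12c(N(C(C)=O)C[CH:5][CH2:7]2)c(Sc2ncccc2[N+]([O-])=O)cc(F)c1`. C8 is the aryl carbon with the open valence. One neighbour of C8 is the ring carbon bearing nitrogen. The next ring carbon on from there carries sulfur, and that sulfur links to a pyridine ring with a nitro group. The other neighbour of C8 is a ring carbon with hydrogen, and the carbon beyond it bears fluorine. The nitrogen bears an acetyl group and an allyl group. In that allyl group a methylene links nitrogen to C5, and C5 is double-bonded to C7, the terminal carbon.

As drawn, the step is a closure of a six-membered ring by an aryl radical at an allyl group.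

I write down the changes. C7-C8 forms. C7-C5 becomes a single bond. In the product the open valence sits on C5.

Now my questions. How close are C7 and C8 at the saddle? How much has C7-C5 stretched there?

The transition state has a C7-C8 length of 2.34 Å at the transition state and C7-C5 measuring 1.35 Å at the saddle. For comparison, I note C7-C5 of length 1.32 Å at the reactant end, and then C7-C8 measuring 1.51 Å at the product end and C7-C5 measuring 1.49 Å at the product end of the path.

Next I need energies. The neural network potential OrbMol v2 supplied both geometries and energies. Here I fix the convention: energies are gas-phase electronic energy, counted from the starting minimum.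

How large is the barrier? I find a 3.9 kcal/mol barrier. And the balance of the whole step? The calculation closes the ring with a -39.8 kcal/mol reaction energy, from the first minimum to the last. The barrier rests on a single initial conformer. The potential was trained to match ωB97M-V with def2-TZVPD.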